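Which bonds does the step `C=C[CH2:4][CH2:7][O:3][C:6](C)=[O:1]>>C=C[CH:4]=[CH2:7].C[C:6](=[O:3])[OH:1]` make and break, and what stands at its reacting atoms?

H4-O1 is the new bond, while H4-C4 and C7-O3 break. The step drawn here, read from left to right, is an ester pyrolysis (syn elimination of an acid from a carboxylic or carbonic ester). The left side is the ester butenyl acetate, `C=C[CH2:4][CH2:7][O:3][C:6](C)=[O:1]`; its ester oxygen O3 links C7 to the carbonyl carbon C6, whose double bond goes to O1. The right side holds two molecules: butadiene, `C=C[CH:4]=[CH2:7]`, and acetic acid, `C[C:6](=[O:3])[OH:1]`. H4 passes from C4 to O1, and O1 becomes the hydroxyl oxygen of the acid. C4-C7 rises to a double bond, the new double bond of the diene. O3-C6 rises to a double bond, and C6-O1 drops to a single bond. At the transition state the reacting atoms form a ring of six atoms. C4 carries a vinyl group and one hydrogen besides H4, C7 carries two hydrogens, and C6 carries a methyl group.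

Each reaction energy is taken between the separate, relaxed molecules of the two sides; the two levels differ in how the energy is computed, not in the structures: the geometries are those of B3LYP-D3(BJ)/def2-SVP; the comparison is of electronic energies in the gas phase. For this step the calculation gives a reaction energy of 15.3 kcal/mol at B3LYP-D3(BJ)/def2-SVP and of 14.0 kcal/mol at ωB97M-V/def2-TZVP: the reaction energy shifts by -1.3 kcal/mol. Over 220 counted steps of this class, the same change of level shifts the reaction energy by -2.0 kcal/mol in the median, by -3.3 kcal/mol to -0.9 kcal/mol in eight of ten; this step is among those counted and lies inside that span. For a further step in this class, the estimate of the reaction energy at ωB97M-V/def2-TZVP is the value at B3LYP-D3(BJ)/def2-SVP less 2.0 kcal/mol, allowing 1.3 kcal/mol (how far that span reaches from its median); what the margin covers is the shift's spread among the counted steps, not the error of either level. Applied to this step, the rule turns 15.3 kcal/mol into 13.3 kcal/mol (less 2.0 kcal/mol), against 14.0 kcal/mol at ωB97M-V/def2-TZVP; the two values lie 0.7 kcal/mol apart, inside the margin.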